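When these two small molecules join, which bonds change, and in what order?

Let us take it slowly and begin at the reactant end, where every bond still stands as drawn on the left: `O=[C:1]=[CH2:7].FC(F)[C:9]#[CH:3]>>O=[C:1]1[CH2:7][CH:3]=[C:9]1C(F)F`. As drawn, from left to right, this step is a [2+2] cycloaddition of a ketene with an alkyne to a cyclobutenone.

Read the left side one molecule at a time. The first partner is `O=[C:1]=[CH2:7]`. Its C1 carries two double bonds, one to the oxygen and one to C7, and C7 carries two hydrogens. The second partner is `FC(F)[C:9]#[CH:3]`. Its C9 and C3 share a triple bond; C9 also carries the difluoromethyl group, and C3 carries one hydrogen.

Now read the right side. The product, `O=[C:1]1[CH2:7][CH:3]=[C:9]1C(F)F`, holds a four-membered ring with one carbon-carbon double bond in it. Comparing the two sides atom by atom, you find that two bonds form: C7-C3 and C1-C9. The methylene end therefore joins the alkyne carbon with the hydrogen, and the carbon with the oxygen joins the alkyne carbon with the difluoromethyl group. C7-C1 drops to a single bond, and C9-C3 is drawn as a double bond in the ring. The oxygen stays on C1 throughout the drawing.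

That tells us what must change, and now we can follow the path. For all the energies that come, the setting, unless another is named: electronic energy, B3LYP-D3(BJ)/def2-SVP, the gas phase, with a barrier measured from the complex of the two partners. Charges are IAO charges and bond orders are Wiberg bond orders in the IAO basis.

Keep your eye on two pairs of atoms, C1 with C9 and C7 with C3. Once 26% of the stretch of the path in which the bonds change lies behind, the electronic energy at B3LYP-D3(BJ)/def2-SVP in the gas phase has come to 26.6 kcal/mol above the complex of the two partners; C7-C3 measures 2.67 Å (bond order 0.13), C1-C9 measures 1.90 Å (0.36).

Where does the transition state lie? The transition state lies at 39% of the stretch of the path in which the bonds change. The climb to it comes out as a 28.9 kcal/mol barrier at B3LYP-D3(BJ)/def2-SVP in the gas phase, in electronic energy, above the complex of the two partners, and beside that stands a 34.5 kcal/mol barrier at ωB97M-V/def2-TZVP//B3LYP-D3(BJ)/def2-SVP in the gas phase, in electronic energy, above the complex of the two partners.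

Is that transition state early, central or late? Early or late is judged here by the bond orders: on average the two forming bonds have come 45% of their way at the transition state (early under 40%, late over 60%), which makes it central; the place on the way, in per cent of the stretch, is a second measure.

Which of the two new bonds has come further there? At the transition state, C1-C9 is further along than C7-C3.

And do the two bonds change together or one after the other? Along the path C7-C3 lags behind C1-C9.

At what place does each bond reach the midpoint of its change? C1-C9 has made half of its change by 33% of the stretch of the path in which the bonds change, and C7-C3 has made half of its change by 53% of that stretch. Along the path the bonds change in one stage.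

Now return to the same two pairs, C1 with C9 and C7 with C3, on the far side of the barrier. Once 99% of the stretch of the path in which the bonds change lies behind, the electronic energy at B3LYP-D3(BJ)/def2-SVP in the gas phase has come to 14.8 kcal/mol below the complex of the two partners; C7-C3 measures 1.70 Å (bond order 0.93), C1-C9 measures 1.49 Å (0.97).

From the point at 99% of that stretch the energy has 24.7 kcal/mol yet to fall to the minimum at the product end of the path. The step as a whole comes to a reaction energy of -39.5 kcal/mol at B3LYP-D3(BJ)/def2-SVP in the gas phase, in electronic energy, between the minima at the two ends of the path.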